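`CCOC[CH2:4][C:7](=O)[CH:2]=[N+:3]=[N-:1]`

A diazo group and a carbonyl group sit on neighbouring carbons, C2 and C7, and a methylene carbon, C4, stands on the far side of the carbonyl carbon: `CCOC[CH2:4][C:7](=O)[CH:2]=[N+:3]=[N-:1]>>CCOC[CH2:4][CH:2]=[C:7]=O.[N:3]#[N:1]`.

As drawn, from left to right, this step is a Wolff rearrangement.

What is the starting molecule? It is a diazo ketone, and a single molecule is all that enters the step. Read from its ethyl end, an ethyl group sits on an ether oxygen, and that oxygen sits on a methylene carbon joined to C4. C4 is joined to C7, and C7 is joined to C2. The diazo group closes the chain: C2 is double-bonded to N3, and N3 is double-bonded to N1. N3 carries a formal positive charge and N1 a formal negative charge, and the molecule as a whole is neutral.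

What does each reacting atom carry in the reactant? C4 bears two hydrogens, the ethoxymethyl chain and C7. C7 bears no hydrogen: its partners are the carbonyl oxygen, C4 and C2. C2 bears one hydrogen, C7 and N3.

Which bonds are lost, and which single bond is new? Two bonds break, C4-C7 and C2-N3. One bond forms, C4-C2. The ethoxymethyl chain stays attached to C4, and the bonds within it do not change.

What comes out? Two molecules do: the ketene `CCOC[CH2:4][CH:2]=[C:7]=O` and dinitrogen `[N:3]#[N:1]`. In the ketene, C7-C2 rises to a double bond, and C7 now bears two double bonds, one to C2 and one to the oxygen. C2 now bears C4, its hydrogen and C7. In dinitrogen, N3-N1 rises to a triple bond, and neither atom carries a formal charge.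

B3LYP-D3(BJ)/def2-SVP for energies, geometries and harmonic frequencies alike, an ideal gas at 298.15 K and 1 atm; in this class one molecule passes through the saddle point, and barriers count from the reactant at its lowest located minimum. The Gibbs free energy of activation is the electronic barrier plus the changes in zero-point energy and thermal enthalpy, plus the entropy term, which is minus the temperature times the change in entropy. In electronic energy 44.3 kcal/mol, in free energy 38.7 kcal/mol: this reaction's correction comes to -5.6 kcal/mol. One molecule keeps its translation and nearly all its rotation: the entropy term alone comes to -2.6 kcal/mol. In the 104 reactions counted for this class the median correction is -4.9 kcal/mol, four in five from -5.6 kcal/mol to -3.6 kcal/mol; here it lies at the lower end of that range. A margin of 1.3 kcal/mol around the electronic barrier less 4.9 kcal/mol took in at least four in five of these reactions: keep it for a further reaction. For this reaction the median correction gives 39.4 kcal/mol, the computed barrier 38.7 kcal/mol: a gap of 0.7 kcal/mol, inside the margin. With the geometries unchanged, a better level, ωB97M-V/def2-TZVP, gives this step an electronic barrier of 32.9 kcal/mol.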